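`COc1ccccc1[C:1]1=[CH:4][O:2][C:6]1(C)C>>COc1ccccc1[C:1]([CH:4]=[O:2])=[C:6](C)C`

`C[C:6]1(C)[O:2][CH:4]=[C:1]1C(=O)C(F)(F)F>>C[C:6](C)=[C:1](C(=O)C(F)(F)F)[CH:4]=[O:2]`

The two reactions drawn here belong to one class: read from left to right, each is a four-electron ring opening of a 2H-oxete.

Same in both: a four-membered ring holding one oxygen and one carbon-carbon double bond. Going round it, the atoms are C1, C4, O2 and C6, with the double bond between C1 and C4. C4 carries a hydrogen and C6 carries two methyl groups. O2-C6 breaks, and the ring opens there. No bond forms between atoms that were apart. C4-O2 rises to a double bond, C1-C6 rises to a double bond, and C4-C1 drops to a single bond.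

The one change sits on C1. In the 2-methoxyphenyl member, C1 is bonded to a carbon of a benzene ring, and the methoxy group stands on the ring position next to that carbon. In the trifluoroacetyl member, C1 is bonded to the carbonyl carbon of that group, whose other neighbour is the trifluoromethyl group. C1 is itself a reacting atom, directly bonded to C4 and to C6, and C6 is one end of the bond that breaks.

The products are open chains: C4 is an aldehyde carbon on C1, and C1 is doubly bonded to C6, which keeps its two methyl groups. The 2-methoxyphenyl member's product has the aryl ring on C1; the trifluoroacetyl member's has the ketone carbonyl there.

The numbers compared are electronic energies at B3LYP-D3(BJ)/def2-SVP; the two barriers have one kind of zero: the reactant at its lowest located minimum; no structure is optimised anew in the solvent model: the geometries are the gas-phase ones; which barrier is the lower is said only for gaps over 1.0 kcal/mol.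

The barriers in the gas phase are 24.1 kcal/mol for the 2-methoxyphenyl member and 18.9 kcal/mol for the trifluoroacetyl member; between the two lies a gap of 5.2 kcal/mol, the trifluoroacetyl member being the lower.

The 2-methoxyphenyl member's barrier stands at 23.2 kcal/mol and the trifluoroacetyl member's at 17.6 kcal/mol in a conductor-like polarizable continuum model of toluene: the trifluoroacetyl member has the lower one, by 5.6 kcal/mol.

The 2-methoxyphenyl member's barrier moves by -0.9 kcal/mol from the gas phase to the conductor-like model of toluene, the trifluoroacetyl member's by -1.3 kcal/mol; the trifluoroacetyl member's barrier less the 2-methoxyphenyl member's makes a gap of -5.2 kcal/mol before the change and of -5.6 kcal/mol after, a move of 0.4 kcal/mol.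

Over 368 counted pairs, made of 264 reactions of this class, barriers move by 1.0 kcal/mol in the median, gaps by 0.2 kcal/mol, each taken without its sign; in eight of ten pairs the gap moves by 0.5 kcal/mol at most; 296 of the pairs have a gap that is called in the gas phase: in the conductor-like model of toluene the order is kept in 289 of these, turned round in none and too close to call in 7; this pair is among those counted.

Should a further pair of this class come up, the gap in the conductor-like model of toluene is estimated as the gap in the gas phase, plus or minus 0.5 kcal/mol in eight cases of ten; against a gap's 0.2 kcal/mol, a barrier's own median move is 1.0 kcal/mol: twice as much or more; the 0.5 kcal/mol comes from the spread of the gaps' moves and holds nothing of the error of the continuum model.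

For this pair the gap's move is 0.4 kcal/mol: within the 0.5 kcal/mol of eight in ten; the pair's order holds: the trifluoroacetyl member has the lower barrier in the gas phase and in the conductor-like model of toluene.

How often such an estimate holds was counted on some computed cases of the class; for further cases it may hold less often.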